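`CO[C:1](=[CH2:3])/[CH:7]=[CH:5]/CCC/[CH:2]=[CH:4]/C(F)(F)F`

A methoxy group sits on C1 and a trifluoromethyl group on C4 in the reaction `CO[C:1](=[CH2:3])/[CH:7]=[CH:5]/CCC/[CH:2]=[CH:4]/C(F)(F)F>>CO[C:1]1=[CH:7][C@@H:5]2CCC[C@@H:2]2[C@@H:4](C(F)(F)F)[CH2:3]1`. The step drawn here, read from left to right, is an intramolecular Diels-Alder reaction. The reactant is one open chain that carries both reacting units. C3, C1, C7 and C5 make up the diene: C3 is a methylene end, doubly bonded to C1; C1 bears the methoxy group and is singly bonded to C7; C7 is doubly bonded to C5. C7 and C5 each bear one hydrogen. The other unit is the double bond C2-C4, whose two carbons each bear one hydrogen as well. The trifluoromethyl group stands on C4, and from C2 a tether of three methylene groups runs to C5, so the diene and the double bond belong to one molecule. Two bonds form: C3-C4 joins the methylene end of the diene to the carbon with the trifluoromethyl group, and C5-C2 joins the two carbons that carry the tether. C3-C1, C7-C5 and C4-C2 each drop to a single bond, and C1-C7 rises to a double bond. The product is a fused bicyclic molecule: a new six-membered ring of C1, C7, C5, C2, C4 and C3 shares the C5-C2 bond with a new five-membered ring, which holds the three tether methylene groups. The methoxy group now stands at C1 on the ring double bond, C3 is a ring methylene, and C4, C5 and C2 are each drawn as stereocentres bearing one hydrogen. Barriers from the reactant at its lowest located minimum, in electronic energy, in the gas phase, on geometries optimised at B3LYP-D3(BJ)/def2-SVP. This step's barrier reads 30.9 kcal/mol at B3LYP/def2-SVP and 23.1 kcal/mol at B3LYP-D3(BJ)/def2-SVP, a move by -7.8 kcal/mol. In its class, 329 steps computed alike, the same change comes to -7.3 kcal/mol in the median and to between -9.0 kcal/mol and -4.6 kcal/mol in eight of ten: this step lies inside that span. Add the class's median to a barrier at B3LYP/def2-SVP: in eight of ten or more of these steps the sum lay within 2.7 kcal/mol of the barrier at B3LYP-D3(BJ)/def2-SVP; on a next step of the class allow for as much. Held against this step: the sum, 23.6 kcal/mol, lies 0.5 kcal/mol from the barrier at B3LYP-D3(BJ)/def2-SVP, 23.1 kcal/mol: inside the allowance.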